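The first look at `C[c:11]1[n:2][cH:6][cH:3][n:4][n:10]1.CC(C)[C:9](C)=[CH2:7]>>CC(C)[C@:9]1(C)[C@@:11]2(C)[N:2]=[CH:6][C@H:3]([N:4]=[N:10]2)[CH2:7]1` goes to the six-membered ring of three carbons and three nitrogens, and to the alkene with its bare methylene end. The forecaster reasoned that the ring would act as the electron-poor diene and that the alkene would act as the electron-rich dienophile. The nitrogens should lower the frontier orbitals of the ring, so the flow of electrons was expected to run from the filled orbital of the alkene into the empty orbital of the ring. The forecaster thought that C7 would carry the larger coefficient of the filled orbital and, mistakenly, that C3 would be the best acceptor site of the ring, whose most electrophilic carbon is in fact C6. On the forecaster's premise the pairing of C3 with C7 should be the electronically favoured contact, and it should also be the least encumbered one, with a bare methylene meeting a carbon that bears one hydrogen. C11-C9 was expected to be the harder contact. The forecaster reasoned that it would join two carbons whose alkyl groups would have to be pushed past one another, and that the orbital match there would be poorer. The forecaster concluded that C3-C7 would be the tight contact at the saddle point and that C11-C9 would stay the looser of the two. The forecaster argued that those alkyl groups would push the barrier up, and it reasoned that the puckering of the ring and the weak donor power of a simply alkylated alkene would do the same. The forecaster inferred from the average progress of the two bonds that the transition state would be central.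

The step drawn here, read from left to right, is a Diels-Alder reaction of an azine with an alkene. Partner A is `C[c:11]1[n:2][cH:6][cH:3][n:4][n:10]1`, which bears N2, C3, N4, C6, N10 and C11, and partner B is `[CH2:7]=[C:9](C)C(C)C`, which bears C7 and C9. Two bonds form, C11-C9 and C3-C7. C11 bears a methyl group, C9 bears a methyl and an isopropyl group, and C3 and C6 bear one hydrogen each. In the drawn product C9-C7 drops to a single bond, N10-N4 rises to a double bond, and N2-C6 rises to a double bond. C11 and C3 are then linked by three bridges of two atoms each: N2 and C6, N10 and N4, C9 and C7.

What does the saddle point look like? The optimised structure of the transition state has C3-C7 measuring 1.98 Å at the transition state. The forecast of 2.12 Å for C3-C7 is 0.14 Å longer than the calculated value and counts as a hit. The path closes with C3-C7 measuring 1.55 Å at the product end of the path. The other new bond appears as C11-C9 measuring 2.36 Å at the transition state. The forecast of 2.62 Å for C11-C9 is 0.26 Å longer than the calculated value. In the adduct the path arrives at C11-C9 measuring 1.60 Å at the product end of the path.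

How far have the bonds come at that point? For this question, the bond orders are of Wiberg's kind, in the IAO basis and the charges are IAO charges, at B3LYP-D3(BJ)/def2-SVP. Along the path the bonds change in one stage. The new bonds show C11-C9 with a bond order of 0.31 at the transition state and C3-C7 with a bond order of 0.50. Within the ring the calculation has C11-N10 with a bond order of 1.23, C11-N2 with a bond order of 1.23 and N4-C3 with a bond order of 1.19. The same structure holds C6-C3 with a bond order of 1.17, N10-N4 with a bond order of 1.62 and N2-C6 with a bond order of 1.63. The former alkene carbons stand at C9-C7 with a bond order of 1.41. C11-C9 has made 34% of its change in bond order, and C3-C7 has made 52% of its change in bond order. On average the two forming bonds stand at 43% of their change in bond order, and the saddle point has a synchronicity of 0.79 at the transition state. The blind forecast that the transition state would be central holds: the saddle point is central.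

For the energies of the step, barriers are counted from the separated molecules; unless something else is named they are given in electronic energy, in the gas phase, at ωB97M-V/def2-TZVP//B3LYP-D3(BJ)/def2-SVP. How far apart do the frontier orbitals of the partners stand? Partner A has the HOMO of partner A at -6.4 eV at B3LYP-D3(BJ)/def2-SVP and the LUMO of partner A at -2.1 eV at B3LYP-D3(BJ)/def2-SVP. Partner B has the HOMO of partner B at -6.7 eV at B3LYP-D3(BJ)/def2-SVP and the LUMO of partner B at 0.5 eV at B3LYP-D3(BJ)/def2-SVP. The gap from the HOMO of partner A to the LUMO of partner B at B3LYP-D3(BJ)/def2-SVP, 6.9 eV, is larger than the gap from the HOMO of partner B to the LUMO of partner A at B3LYP-D3(BJ)/def2-SVP, 4.6 eV.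

Reaching the shape of the saddle point has its price for each partner. The electronic distortion energy of partner A at B3LYP-D3(BJ)/def2-SVP in the gas phase, 25.5 kcal/mol, is larger than that of partner B, 16.8 kcal/mol. Against this price stands an electronic interaction energy of -23.1 kcal/mol between the two distorted partners at the transition state at B3LYP-D3(BJ)/def2-SVP in the gas phase. The 25.5 kcal/mol of electronic energy to distort partner A, the 16.8 kcal/mol of electronic energy to distort partner B and the electronic interaction energy of -23.1 kcal/mol between them add up to the barrier of 19.2 kcal/mol in electronic energy above the separated molecules at B3LYP-D3(BJ)/def2-SVP in the gas phase. Between the two ends of the step lies a reaction energy of -13.0 kcal/mol in electronic energy between the separate, relaxed molecules of the two sides at ωB97M-V/def2-TZVP//B3LYP-D3(BJ)/def2-SVP in the gas phase. For the height of the climb, the calculation arrives at a barrier in electronic energy above the separated molecules at ωB97M-V/def2-TZVP//B3LYP-D3(BJ)/def2-SVP in the gas phase that comes to 24.1 kcal/mol. The blind forecast of 30.0 kcal/mol for the barrier in electronic energy above the separated molecules at ωB97M-V/def2-TZVP//B3LYP-D3(BJ)/def2-SVP in the gas phase lies 5.9 kcal/mol over the calculated value.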